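`CC[N:2]=[N+:9]=[N-:8].c1coc(C[C:5]#[CH:3])n1>>CC[n:2]1[n:9][n:8][c:5](Cc2ncco2)[cH:3]1`

`CC[N:2]=[N+:9]=[N-:8].COC(=O)CC[C:5]#[CH:3]>>CC[n:2]1[n:9][n:8][c:5](CCC(=O)OC)[cH:3]1`

Each of the two reactions drawn here, read from left to right, is a 1,3-dipolar cycloaddition of an azide to an alkyne.

The single change between the two structures lies in the alkyne; the azide is the same in both. That azide is ethyl azide, a chain of three nitrogens with the ethyl group on N2, N9 in the centre and N8 at the free end. Each alkyne has a terminal carbon, C3, which bears hydrogen, and an inner carbon, C5, which bears a methylene carbon. On that methylene the oxazol-2-yl member carries an oxazole ring, attached through the carbon that stands between the ring's oxygen and nitrogen; the (methoxycarbonyl)methyl member carries a second methylene that ends in a methyl ester. The changed group sits on the atom next to C5, and no reacting atom bears it directly. In both reactions two bonds form, N2-C3 and N8-C5, and the drawing marks none as broken; N2-N9, N9-N8 and C3-C5 remain as bonds of the new ring. Each product is a triazole, with the ethyl group on N2, hydrogen on C3, and on C5 the side chain carried over from the alkyne.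

The numbers compared are electronic energies in the gas phase; gaps of 1.0 kcal/mol or less are left uncalled; the geometries come from B3LYP-D3(BJ)/def2-SVP for both levels; the two barriers have the same kind of zero: the separated molecules.

At B3LYP-D3(BJ)/def2-SVP the barrier is 13.4 kcal/mol for the oxazol-2-yl member and 12.8 kcal/mol for the (methoxycarbonyl)methyl member; at 0.6 kcal/mol apart the two are too close to call.

For the oxazol-2-yl member the barrier at B3LYP-D3(BJ)/def2-TZVP is 17.0 kcal/mol, for the (methoxycarbonyl)methyl member it is 18.1 kcal/mol: the oxazol-2-yl member has the lower barrier, by 1.1 kcal/mol.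

The change from B3LYP-D3(BJ)/def2-SVP to B3LYP-D3(BJ)/def2-TZVP moves the oxazol-2-yl member's barrier by +3.6 kcal/mol and the (methoxycarbonyl)methyl member's by +5.3 kcal/mol: the gap (the (methoxycarbonyl)methyl member's barrier less the oxazol-2-yl member's) goes from -0.6 kcal/mol to +1.1 kcal/mol and so moves by 1.7 kcal/mol.

Among 420 counted pairs that 327 reactions of the class form, by size, the median move is 3.9 kcal/mol for a barrier and 0.3 kcal/mol for a gap, and eight gaps of ten move by 0.7 kcal/mol or less; of the 226 pairs whose gap is called at B3LYP-D3(BJ)/def2-SVP, the order at B3LYP-D3(BJ)/def2-TZVP is the same in 183, the reverse in 1 and too close to call in 42; this pair is among those counted.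

Turning to a further pair of the class, what the gap is at B3LYP-D3(BJ)/def2-SVP serves as the estimate at B3LYP-D3(BJ)/def2-TZVP, and eight of ten stay within 0.7 kcal/mol of that; against a gap's 0.3 kcal/mol, a barrier's own median move is 3.9 kcal/mol: twice as much or more; these numbers leave aside how near either level comes to the truth.

The gap of this pair moves by 1.7 kcal/mol, which lies beyond the 0.7 kcal/mol that covers eight cases of ten; at B3LYP-D3(BJ)/def2-SVP the two are too close to call; at B3LYP-D3(BJ)/def2-TZVP the oxazol-2-yl member has the lower barrier.

How often such an estimate holds was counted on some computed cases of the class; for further cases it may hold less often.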